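`C[C:9]1(C)[C:2](=O)[CH:1]=[C:5]1c1ccc([N+](=O)[O-])cc1`

C2-C9 has to break. I see no new link between separate atoms to make. Here is the step: `C[C:9]1(C)[C:2](=O)[CH:1]=[C:5]1c1ccc([N+](=O)[O-])cc1>>C[C:9](C)=[C:5](c1ccc([N+](=O)[O-])cc1)[CH:1]=[C:2]=O`. I read the left side. The reactant has a four-membered ring of C1, C2, C5 and C9. C2 carries the carbonyl oxygen, C9 carries two methyl groups, C5 carries the nitrophenyl group and C1 carries one hydrogen. Now the right side. The ring is open. C5-C9 rises to a double bond. C1-C5 drops to a single bond. C2-C1 rises to a double bond, and C2 ends with double bonds to C1 and to oxygen. As drawn, from left to right, this step is an electrocyclic ring opening of a cyclobutenone to a vinylketene.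

I fix the geometry next. The saddle point and the minima on both sides were optimised at B3LYP-D3(BJ)/def2-SVP, and every other level I take up is a single point on those geometries. How high is the barrier? Does the step cost energy or release it? How far do these numbers differ from level to level? The level is B3LYP-D3(BJ)/def2-SVP in the gas phase and the energies are given in electronic energy, unless something else is named; a barrier is counted from the reactant at its lowest located minimum. I start at home, where the calculation finds a 27.6 kcal/mol barrier in electronic energy above the reactant at its lowest located minimum at B3LYP-D3(BJ)/def2-SVP in the gas phase. For the two sides I note a reaction energy in electronic energy between the separate, relaxed molecules of the two sides at B3LYP-D3(BJ)/def2-SVP in the gas phase that comes to 0.9 kcal/mol.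

I stay with one family of levels and walk through it. The next single point brings a 28.0 kcal/mol barrier in electronic energy above the reactant at its lowest located minimum at B3LYP/6-31G(d)//B3LYP-D3(BJ)/def2-SVP in the gas phase. For the two sides I note a reaction energy in electronic energy between the separate, relaxed molecules of the two sides at B3LYP/6-31G(d)//B3LYP-D3(BJ)/def2-SVP in the gas phase that comes to 2.1 kcal/mol. In electronic energy in the gas phase, the change from B3LYP-D3(BJ)/def2-SVP to B3LYP/6-31G(d)//B3LYP-D3(BJ)/def2-SVP moves the barrier, counted from the reactant at its lowest located minimum, by 0.4 kcal/mol, which counts as about the same.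

I move on. Now I have a 27.5 kcal/mol barrier in electronic energy above the reactant at its lowest located minimum at B3LYP-D3(BJ)/6-31G(d)//B3LYP-D3(BJ)/def2-SVP in the gas phase. Beside it stands a reaction energy in electronic energy between the separate, relaxed molecules of the two sides at B3LYP-D3(BJ)/6-31G(d)//B3LYP-D3(BJ)/def2-SVP in the gas phase that comes to 1.5 kcal/mol. In electronic energy in the gas phase, the change from B3LYP-D3(BJ)/def2-SVP to B3LYP-D3(BJ)/6-31G(d)//B3LYP-D3(BJ)/def2-SVP moves the barrier, counted from the reactant at its lowest located minimum, by 0.1 kcal/mol, which counts as about the same.

One member of the family remains. It brings a 26.3 kcal/mol barrier in electronic energy above the reactant at its lowest located minimum at B3LYP-D3(BJ)/def2-TZVP//B3LYP-D3(BJ)/def2-SVP in the gas phase. Beside it stands a reaction energy in electronic energy between the separate, relaxed molecules of the two sides at B3LYP-D3(BJ)/def2-TZVP//B3LYP-D3(BJ)/def2-SVP in the gas phase that comes to -1.4 kcal/mol. In electronic energy in the gas phase, the change from B3LYP-D3(BJ)/def2-SVP to B3LYP-D3(BJ)/def2-TZVP//B3LYP-D3(BJ)/def2-SVP lowers the barrier, counted from the reactant at its lowest located minimum, by 1.3 kcal/mol.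

I leave the family now. The next single point carries a 30.0 kcal/mol barrier in electronic energy above the reactant at its lowest located minimum at PBE0-D3(BJ)/def2-SVP//B3LYP-D3(BJ)/def2-SVP in the gas phase. With it comes a reaction energy in electronic energy between the separate, relaxed molecules of the two sides at PBE0-D3(BJ)/def2-SVP//B3LYP-D3(BJ)/def2-SVP in the gas phase that comes to 5.0 kcal/mol. In electronic energy in the gas phase, the change from B3LYP-D3(BJ)/def2-SVP to PBE0-D3(BJ)/def2-SVP//B3LYP-D3(BJ)/def2-SVP raises the barrier, counted from the reactant at its lowest located minimum, by 2.4 kcal/mol.

One level is left on my list. It carries a 30.9 kcal/mol barrier in electronic energy above the reactant at its lowest located minimum at ωB97M-V/def2-TZVP//B3LYP-D3(BJ)/def2-SVP in the gas phase. With it comes a reaction energy in electronic energy between the separate, relaxed molecules of the two sides at ωB97M-V/def2-TZVP//B3LYP-D3(BJ)/def2-SVP in the gas phase that comes to 1.9 kcal/mol. In electronic energy in the gas phase, the change from B3LYP-D3(BJ)/def2-SVP to ωB97M-V/def2-TZVP//B3LYP-D3(BJ)/def2-SVP raises the barrier, counted from the reactant at its lowest located minimum, by 3.3 kcal/mol.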